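`C[Si](C)(C)C[C:8]1=[CH:3][C@H:2](C)[O:9]1>>C[Si](C)(C)C[C:8](/[CH:3]=[CH:2]/C)=[O:9]`

`C[C@H:2]1[CH:3]=[C:8]([N+](=O)[O-])[O:9]1>>C/[CH:2]=[CH:3]/[C:8]([N+](=O)[O-])=[O:9]`

Read from left to right, both reactions drawn here are of one class: each is a four-electron ring opening of a 2H-oxete.

The two structures differ at one place, the group on C8: the (trimethylsilyl)methyl member carries there a methylene carbon bonded to a silicon atom with three methyl groups, and the nitro member carries a nitro group, attached through its nitrogen. Each reactant contains a four-membered ring of O9, C2, C3 and C8, with a carbon-carbon double bond between C3 and C8 and with O9 bonded to both C2 and C8. C2 is a stereocentre bearing a methyl group and a hydrogen. For both members, the one bond that breaks is O9-C2, and no bond forms between atoms that were unconnected in the reactant. As drawn, C8-C3 drops to a single bond, while C3-C2 and O9-C8 each rise to a double bond. The changed group therefore stands on a reacting atom that keeps its neighbours and loses no bond, and that atom is directly bonded to O9, which loses its bond to C2. Each product is an open-chain carbonyl compound: C8 bears the changed group and the carbonyl oxygen O9, and C2 bears the methyl group at the far end of the new carbon-carbon double bond.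

Either member's barrier starts from the reactant at its lowest located minimum; all barriers here come from one level, B3LYP-D3(BJ)/def2-SVP, in the gas phase; a gap is called only where it is larger than 1.0 kcal/mol; both kinds of energy rest on the geometries computed at B3LYP-D3(BJ)/def2-SVP, and the harmonic frequencies are computed there too; for the free energies every molecule counts as an ideal gas at 1 atm and 298.15 K. The (trimethylsilyl)methyl member's barrier stands at 22.3 kcal/mol and the nitro member's at 19.9 kcal/mol in electronic energy; between the two lies a gap of 2.4 kcal/mol, the nitro member being the lower. For the (trimethylsilyl)methyl member the barrier in free energy is 20.1 kcal/mol, for the nitro member it is 17.2 kcal/mol: the nitro member has the lower barrier, by 2.9 kcal/mol. Between electronic energy and free energy the two barriers move by -2.2 kcal/mol (the (trimethylsilyl)methyl member) and -2.7 kcal/mol (the nitro member); with its sign, as the nitro member's barrier less the (trimethylsilyl)methyl member's, the gap reads -2.4 kcal/mol and then -2.9 kcal/mol: a move of 0.5 kcal/mol. Among 368 counted pairs that 264 reactions of the class form, 1.9 kcal/mol is the median size of a barrier's move and 0.4 kcal/mol that of a gap's; eight of ten gaps move by 1.0 kcal/mol or less; 296 of the pairs have a gap that is called in electronic energy: in free energy the order is kept in 282 of these, turned round in none and too close to call in 14; this pair is one of those counted. Where a further pair of the class comes in, carry the gap over from electronic energy to free energy unchanged and allow 1.0 kcal/mol, which covers eight cases of ten; against a gap's 0.4 kcal/mol, a barrier's own median move is 1.9 kcal/mol: twice as much or more; the 1.0 kcal/mol comes from the spread of the gaps' moves and says nothing of the error of the harmonic treatment. For this pair the gap's move is 0.5 kcal/mol: within the 1.0 kcal/mol that covers eight cases of ten; the nitro member has the lower barrier in electronic energy and in free energy alike: the order holds.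

How often such an estimate holds was counted on some computed cases of the class; for further cases it may hold less often.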